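`CC(C)(C)O/[C:4]([CH:10]=[CH2:11])=[CH:1]/[CH:7]=[CH:6]\[CH3:9]>>CC(C)(C)O[C:4](=[CH:10]/[CH3:11])/[CH:1]=[CH:7]\[CH:6]=[CH2:9]`

`CCC(=O)/[C:4]([CH:10]=[CH2:11])=[CH:1]/[CH:7]=[CH:6]\[CH3:9]>>CCC(=O)[C:4](=[CH:10]/[CH3:11])/[CH:1]=[CH:7]\[CH:6]=[CH2:9]`

Each of the two reactions drawn here, read from left to right, is a [1,7]-sigmatropic hydrogen shift.

The single change between the two structures is the group on C4: the tert-butoxy member carries a tert-butoxy group there, joined through its ether oxygen, and the propanoyl member carries a propanoyl group, joined through its carbonyl carbon. Everything else in the two reactants is drawn alike. Each is an open chain of seven carbon atoms, running C9, C6, C7, C1, C4, C10, C11, with double bonds at C10-C11, C1-C4 and C6-C7; C9 is a methyl end and C11 a methylene end. In each reaction H9-C11 forms and H9-C9 breaks. In the same step C10-C11 drops to a single bond, C1-C4 drops to a single bond and C6-C7 drops to a single bond, while C4-C10 rises to a double bond, C7-C1 rises to a double bond and C9-C6 rises to a double bond. The changed group therefore sits on a chain atom that is an end of neither bond to hydrogen: C10 alone separates C4 from C11, and C1, C7 and C6 separate it from C9. Each product is an isomer of its reactant, with C9 a methylene end, C11 a methyl end and the group still on C4.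

Two barriers that lie 1.0 kcal/mol or less apart count as too close to call; the kind of energy and the medium stay the same throughout: electronic energy, in the gas phase; no structure is optimised anew for either level: the geometries are those of B3LYP-D3(BJ)/def2-SVP; the zero of both barriers is the reactant at its lowest located minimum.

At M06-2X/def2-TZVP the calculation gives 27.1 kcal/mol for the tert-butoxy member and 23.2 kcal/mol for the propanoyl member; the propanoyl member's is the lower by 3.9 kcal/mol.

At ωB97M-V/def2-TZVP, the tert-butoxy member has a barrier of 28.4 kcal/mol and the propanoyl member one of 25.1 kcal/mol; between the two lies a gap of 3.3 kcal/mol, the propanoyl member being the lower.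

Between M06-2X/def2-TZVP and ωB97M-V/def2-TZVP the two barriers move by +1.3 kcal/mol (the tert-butoxy member) and +1.9 kcal/mol (the propanoyl member); taken as the propanoyl member's barrier less the tert-butoxy member's, the gap is -3.9 kcal/mol at M06-2X/def2-TZVP and -3.3 kcal/mol at ωB97M-V/def2-TZVP, a move of 0.6 kcal/mol.

Across 164 counted pairs of 66 reactions in this class, the sizes of the moves have these medians: 1.4 kcal/mol for a barrier, 0.2 kcal/mol for a gap; for eight of ten gaps the move is 0.4 kcal/mol or less; where the gap is called at M06-2X/def2-TZVP, in 97 pairs, the order holds at ωB97M-V/def2-TZVP in 87, turns in none and is too close to call in 10; the count takes in this pair too.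

With a further pair of the class in view, the estimate of the gap at ωB97M-V/def2-TZVP is the gap at M06-2X/def2-TZVP, to within 0.4 kcal/mol in eight cases of ten; a barrier by itself moves by 1.4 kcal/mol in the median, at least twice as far as a gap (0.2 kcal/mol); the 0.4 kcal/mol comes from the spread of the gaps' moves and says nothing of the error of either level.

Worked on this pair: a move of 0.6 kcal/mol, beyond the allowance of 0.4 kcal/mol; the pair's order holds: the propanoyl member has the lower barrier at M06-2X/def2-TZVP and at ωB97M-V/def2-TZVP.

How often such an estimate holds was counted on some computed cases of the class; for further cases it may hold less often.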